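Student: In `[N-:2]=[N+:7]=[O:5].C[C:4](C)=[CH:9]C=O>>C[C:4]1(C)[O:5][N:7]=[N:2][C@H:9]1C=O`, of the three atoms of the nitrous oxide unit, is it the central nitrogen whose charge changes most on the way to the transition state?

Tutor: The drawing shows `[N-:2]=[N+:7]=[O:5]`, a chain of three atoms with formal charges on its two nitrogens, and `C[C:4](C)=[CH:9]C=O`, an aldehyde joined to a carbon-carbon double bond whose outer carbon bears two methyl groups. The product `C[C:4]1(C)[O:5][N:7]=[N:2][C@H:9]1C=O` is a ring of five atoms. Two bonds form: O5-C4 and N2-C9. For the starting place of the two molecules, the reactant end of the path is one complex in which the two partners lie side by side.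

Reactant end of the path, transition state, product end: in that order, the labelled atoms' IAO charges, at B3LYP-D3(BJ)/def2-SVP, in e: O5 -0.30, -0.29, -0.28; N7 0.47, 0.29, 0.09; N2 -0.16, -0.15, -0.16; C4 0.11, 0.15, 0.21; C9 -0.25, -0.20, -0.10.

N7 is the middle atom of the three-atom chain, drawn with a formal positive charge between the terminal nitrogen and the oxygen, and among the labelled atoms N7 has become more negative by 0.18 e on the way to the transition state, more than any other.

Again reactant end, transition state, product end of the path: the Wiberg orders (IAO basis, at B3LYP-D3(BJ)/def2-SVP) of the bonds that change: O5-C4 0.00, 0.36, 0.88; N2-C9 0.00, 0.43, 0.98; O5-N7 1.53, 1.36, 1.05; C4-C9 1.75, 1.34, 0.96; N2-N7 2.37, 2.10, 1.90.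

A synchronicity of 1 would mean that the bonds that form or break (O5-C4 and N2-C9) have all gone through the same share of their change in bond order at the transition state; it is 0.96, and the bonds that only change their order are not counted in it.

The transition state has a single imaginary frequency of 430i cm-1; of the stretching of the two forming bonds in that mode N2-C9 makes up the largest share, 53%.

In the product ring N7 sits between the ring oxygen and the other nitrogen, with a single bond drawn to one neighbour and a double bond to the other. Added up over the changing bonds that end at one atom, the Wiberg orders at the reactant end of the path, at the transition state and at the product end come to: N7 (O5-N7 and N2-N7): 3.90, 3.46, 2.95, at the transition state neither lowest nor highest by as much as 0.10.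

For the closing of the ring by the new bonds at the dimethyl carbon and at the carbon beside the aldehyde group, the calculation finds a 28.4 kcal/mol barrier in electronic energy above the separated molecules at ωB97M-V/def2-TZVP//B3LYP-D3(BJ)/def2-SVP in the gas phase.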